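I begin with the drawing: `c1c(cc2c(oc(c2C(OCC)=O)C(C)C)[n:1]1)SCCC.Fc1ccc([CH2:8][Br:6])cc1>>C(c1oc2c(c1C(OCC)=O)cc(c[n+:1]2[CH2:8]c1ccc(cc1)F)SCCC)(C)C.[Br-:6]`. N1 is a ring nitrogen with two ring neighbours: a ring-fusion carbon that also bears the ring oxygen, and a ring carbon with one hydrogen. In the substrate N1 carries no substituent. C8 is a methylene carbon between the fluorinated benzene ring and Br6. In the product N1 bears a formal plus charge and Br6 is a bromide anion. So N1-C8 forms and C8-Br6 breaks. As drawn, the step is a displacement of halide from an alkyl halide by the ring nitrogen of a pyridine-type heteroarene.

Two questions are open. How high is the saddle point between these two sides? And which number do I mean when I say the barrier? I fix my terms: gas-phase electronic energy is meant, counted from the separated molecules, except where stated. A neural network potential named OrbMol v2 gave the structures and energies. I take the plain electronic number now. This step carries a barrier of 27.5 kcal/mol, in electronic energy, above the isolated molecules. The barrier comes from a single starting conformer.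

Next I move to free energy. In the low-mode treatment after Grimme, each vibration's entropy lies between that of a harmonic oscillator and that of a free rotor, the softer the vibration the closer to the rotor, while zero-point energy and enthalpy stay harmonic. With that treatment the step carries a barrier of 42.7 kcal/mol, in free energy (low modes after Grimme, at 298 K and 1 atm), above the isolated molecules. The barrier counted from the isolated molecules climbs by 15.2 kcal/mol once free energy replaces electronic energy.

From where do I count? I have two partners here, and I can take them as the pair they form. I return to electronic energy for this. The calculation puts the saddle point at a barrier of 37.4 kcal/mol, in electronic energy, above the partners' complex. The electronic barrier is 9.9 kcal/mol higher from the two partners' complex than from the isolated molecules. I switch to free energy for the same pair, and this step shows a barrier of 37.6 kcal/mol, in free energy, above the complex of the two partners. The potential imitates ωB97M-V in def2-TZVPD.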